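Put yourself in the seat of someone who sees only the two drawn molecules. The forecaster thought at once of a cycloaddition in a single step, in which two new sigma bonds would close a ring and no bond would break. The forecaster reasoned that the acetyl group should leave the dipole poor in electrons at its carbon end. It reasoned likewise that the cyano group and the ring ketone should both deactivate the alkene, so that neither molecule would donate strongly to the other. From that mismatch the forecaster expected a barrier somewhat above those of the easiest additions of this kind. What about the two new bonds? The forecaster argued that the oxygen end would have to attach to the ring carbon that carries the cyano group and sits beside the ketone, while the dipole carbon would approach the open ring carbon. It therefore expected the carbon-carbon bond to be the shorter one at the saddle point and the carbon-oxygen bond to be the longer one. As to the look of the transition state, the forecaster reasoned that a strongly exothermic reaction should not have a late one. It judged that the progress expected in the carbon-carbon bond should make it central.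

Now to the molecules themselves, and you need names for them: partner A is `CC(=O)[C:6]#[N+:9][O-:4]`, which bears O4, C6 and N9, and partner B is `N#C[C:2]1=[CH:8]CCC1=O`, which bears C2 and C8. Read the product, `CC(=O)[C:6]1=[N:9][O:4][C@:2]2(C#N)C(=O)CC[C@H:8]12`, against the two reactants. C6-C8 forms and O4-C2 forms, and the five reacting atoms make up the ring at the transition state. The cyano group stands on C2, and C8 carries a hydrogen.

How close have the atoms come at the saddle point? The optimised structure has C6-C8 measuring 2.07 Å at the transition state. On that distance, the forecast of 2.15 Å for C6-C8 is 0.08 Å longer than the calculated value and counts as a hit. The oxygen end is next, and there you find O4-C2 measuring 2.58 Å. The forecast of 2.45 Å for O4-C2 is 0.13 Å shorter than the calculated value and counts as a hit.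

Distances are one way of looking at a bond; how much bonding is there? One convention before you read on: bond orders are Wiberg bond orders in the IAO basis and charges are IAO charges, at B3LYP-D3(BJ)/def2-SVP. The calculation finds that C6-C8 has made 35% of its change in bond order at the transition state, and that O4-C2 has made 15% of its change in bond order. Over the pair, the two forming bonds have made 25% of their change in bond order on average. Where on the path does that put the saddle point? Here the blind forecast that the transition state would be central does not hold: the saddle point is early.

That leaves the height of the climb. You need the convention for energies: barriers are counted from the separated molecules; unless something else is named they are given in electronic energy, in the gas phase, at ωB97M-V/def2-TZVP//B3LYP-D3(BJ)/def2-SVP. With the geometry level alone you get a barrier in electronic energy above the separated molecules at B3LYP-D3(BJ)/def2-SVP in the gas phase that comes to 4.5 kcal/mol. How is that number composed? In the calculation the 15.5 kcal/mol of electronic energy to distort partner A, the 5.4 kcal/mol of electronic energy to distort partner B and the electronic interaction energy of -16.4 kcal/mol between them add up to the barrier of 4.5 kcal/mol in electronic energy above the separated molecules at B3LYP-D3(BJ)/def2-SVP in the gas phase. With the energy refined on the same geometry, the step has a barrier in electronic energy above the separated molecules at ωB97M-V/def2-TZVP//B3LYP-D3(BJ)/def2-SVP in the gas phase that comes to 10.5 kcal/mol. Against this value, the blind forecast of 13.0 kcal/mol for the barrier in electronic energy above the separated molecules at ωB97M-V/def2-TZVP//B3LYP-D3(BJ)/def2-SVP in the gas phase lies 2.5 kcal/mol over the calculated value.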